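We begin with the ring in which the bonds change, five atoms in all, and with the step that closes it: `C=C[C:9]#[N+:8][O-:1].[CH2:2]=[S:7]>>C=C[C:9]1=[N:8][O:1][CH2:2][S:7]1`. As drawn, from left to right, this step is a 1,3-dipolar cycloaddition of a nitrile oxide to a thiocarbonyl group. Partner A is `C=C[C:9]#[N+:8][O-:1]`, which bears O1, N8 and C9, and partner B is `[CH2:2]=[S:7]`, which bears C2 and S7. Let us walk the ring on the board: C9, N8, O1, C2, S7 and back to C9. Two of these links are already present in partner A, C9-N8 and N8-O1, and one is present in partner B, S7-C2. Two bonds form, C9-S7 and O1-C2. S7-C2 drops to a single bond, and C9-N8 drops to a double bond. N8-O1 is drawn single on both sides, and we leave that bond to the calculation.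

What sits on these atoms? C9 carries a vinyl group, which stays outside the ring. C2 carries two hydrogens. O1 has the formal negative charge and N8 the formal positive one. That leaves us with some open questions. Which partner gives electrons to the other? What does it cost to bend each one into shape?

Let us go to the saddle point. The optimised structure there has a single imaginary frequency of 277i cm-1 and lengths of 2.51 Å for C9-S7 and 2.27 Å for O1-C2 at the transition state. At the other end of the path we find a C9-S7 distance of 1.79 Å at the product end of the path and an O1-C2 distance of 1.42 Å. To ask how far each bond has come, we need a measure, and the charges are IAO charges and the bond orders are of Wiberg's kind, in the IAO basis, at B3LYP-D3(BJ)/def2-SVP. The two new links stand at C9-S7 with a bond order of 0.25 at the transition state and O1-C2 with a bond order of 0.25. At the transition state, C9-S7 and O1-C2 are about equally far along. Among the links already present we have C9-N8 with a bond order of 2.12 at the transition state, S7-C2 with a bond order of 1.71 and N8-O1 with a bond order of 1.42. Where on the path does this point lie? The two forming bonds have made 23% of their change in bond order on average, and the transition state is early. Along the path the bonds change in one stage.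

Now we turn to energies. Energies are given in enthalpy at ωB97M-V/def2-TZVP//B3LYP-D3(BJ)/def2-SVP in the gas phase, unless something else is named, and a barrier is counted from the complex of the two partners. For the direction of electron flow, we compare the two frontier orbital gaps. The gap from the HOMO of partner B to the LUMO of partner A at B3LYP-D3(BJ)/def2-SVP, 4.7 eV, is larger than the gap from the HOMO of partner A to the LUMO of partner B at B3LYP-D3(BJ)/def2-SVP, 4.2 eV. At the saddle point itself, partner A has given up 0.08 e of charge at the transition state, and partner B has taken up 0.08 e of charge at the transition state.

And the price of bending? The electronic distortion energy of partner A at B3LYP-D3(BJ)/def2-SVP in the gas phase, 10.9 kcal/mol, is larger than that of partner B, 1.5 kcal/mol. Against that stands an electronic interaction energy of -14.6 kcal/mol between the two distorted partners at the transition state at B3LYP-D3(BJ)/def2-SVP in the gas phase.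

How high is the climb, then? The calculation gives a barrier of 5.0 kcal/mol in enthalpy above the complex of the two partners at ωB97M-V/def2-TZVP//B3LYP-D3(BJ)/def2-SVP in the gas phase. And where does the step end? We arrive at a reaction energy of -45.0 kcal/mol in enthalpy between the minima at the two ends of the path at ωB97M-V/def2-TZVP//B3LYP-D3(BJ)/def2-SVP in the gas phase.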